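Let us start with what is drawn on the board. The reactant is `O=CN[CH2:7][CH2:9][OH:1]`: a formyl group sits on nitrogen, the nitrogen is bonded to C7, C7 is bonded to C9, and C9 bears the hydroxyl oxygen O1. H7 is one of the hydrogens on C7. The products are `[O-][CH+]N[CH:7]=[CH2:9]`, drawn with separated formal charges in the formyl part, and water, `[OH2:1]`. Reading one side against the other, O1-H7 forms, C7-H7 breaks and O1-C9 breaks. In the drawn structures C9-C7 rises to a double bond. The reacting atoms C7, H7, O1 and C9 make a ring of four atoms at the transition state.

What would one expect from these structures alone? A forecaster reasoned that a hydroxyl oxygen still bonded to carbon should be a poor acceptor for the hydrogen, and that the hop across so small a ring should be costly. It reasoned that the formyl group on nitrogen should make H7 somewhat easier to remove. It thought that the new double bond next to the amide nitrogen should help the product side, so it expected a barrier below that of a plain alcohol. The forecaster pictured the hydrogen swinging from C7 to O1 in one short hop, so it guessed that C7-H7 and O1-H7 would change together. It expected the hydrogen to be about midway at the saddle point, with the carbon-carbon pi bond only partly developed, so it guessed a central transition state. It expected a single saddle point with no intermediate, hence a path in one stage.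

Now we walk the path from the reactant end. We write two conventions on the board: what follows is electronic energy at B3LYP-D3(BJ)/def2-SVP in the gas phase wherever nothing else is named, with each barrier counted from the minimum at the reactant end of the path, and charges are IAO charges and bond orders are Wiberg bond orders in the IAO basis.

We stop on the way and look at where H7 stands between C7 and O1, and at how long the bond from O1 to C9 is. 25% into the stretch of the path in which the bonds change, the electronic energy at B3LYP-D3(BJ)/def2-SVP in the gas phase stands at 58.3 kcal/mol above the minimum at the reactant end of the path; O1-H7 is 1.46 Å long (bond order 0.20), C7-H7 is 1.27 Å long (0.69), O1-C9 is 1.77 Å long (0.77).

Next we want the top of the path. Where does it lie? By the calculation, the transition state lies at 36% of the stretch of the path in which the bonds change. For the climb itself we get a barrier of 70.3 kcal/mol in electronic energy above the minimum at the reactant end of the path at B3LYP-D3(BJ)/def2-SVP in the gas phase. Beside it, on the same geometries, stands a barrier of 70.5 kcal/mol in electronic energy above the minimum at the reactant end of the path at ωB97M-V/def2-TZVP//B3LYP-D3(BJ)/def2-SVP in the gas phase. On the height: the blind forecast of 62.0 kcal/mol for the barrier in electronic energy above the minimum at the reactant end of the path at B3LYP-D3(BJ)/def2-SVP in the gas phase was 8.3 kcal/mol too low.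

As to the position of the saddle point, the blind forecast that the transition state would be central holds: judged by how far the bond changes have come, the transition state is central. At that point we can compare the two bonds that break: at the transition state, C7-H7 is further along than O1-C9.

Do the two bonds to H7 go as a pair? The blind forecast that the two bonds would change together along the path is left without a verdict here.

Then the profile as a whole, which we draw as a curve across the board. The forecast that the path would run in one stage holds: the path has a single stage.

Finally we go to the end of the stretch and ask how water stands against the vinyl carbons. 100% into the stretch of the path in which the bonds change, the electronic energy at B3LYP-D3(BJ)/def2-SVP in the gas phase stands at 35.8 kcal/mol above the minimum at the reactant end of the path; O1-H7 is 0.96 Å long (bond order 0.84), C7-H7 is 2.16 Å long (0.03), O1-C9 is 2.26 Å long (0.08).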